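Take a pencil and look at the two molecules. In `N[CH2:3][OH:4]`, C3 carries an amino group, the hydroxyl oxygen O4 and the hydrogen H3, and O4 carries the hydrogen H4. In `[NH2:6][N:5]=[O:7]`, N5 carries the amino nitrogen N6 and a double bond to O7. What has to happen to reach `[NH2:6][NH:5][OH:7]` and `N[CH:3]=[O:4]`? Two hydrogens change owners: H3 passes from C3 to N5, and H4 passes from O4 to O7. So N5-H3 and O7-H4 form, H3-C3 and H4-O4 break, C3-O4 rises to a double bond and N5-O7 drops to a single bond, all in the same step.

What shape does the saddle point have? Six of the seven named atoms form a ring there, and a bond that changes only in its computed order, N5-N6, lies outside it. You can walk round that ring: C3, H3, N5, O7, H4, O4.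

The saddle point and the minima on both sides were optimised at B3LYP-D3(BJ)/def2-SVP, and every other level here is a single point on those geometries. That leaves you with open questions. How high is the barrier at each level? What is the reaction energy? How far do the numbers differ from level to level?

Let us fix the convention: energies are given in electronic energy at B3LYP-D3(BJ)/def2-SVP in the gas phase, unless something else is named, and a barrier is counted from the separated molecules. Begin with the geometry's own level. How high is the step? The calculation finds a barrier in electronic energy above the separated molecules at B3LYP-D3(BJ)/def2-SVP in the gas phase that comes to 22.3 kcal/mol. For the overall change you have a -7.5 kcal/mol reaction energy in electronic energy between the separate, relaxed molecules of the two sides at B3LYP-D3(BJ)/def2-SVP in the gas phase.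

Now keep the basis set and take the next level. What comes out? You get a barrier in electronic energy above the separated molecules at B3LYP/def2-SVP//B3LYP-D3(BJ)/def2-SVP in the gas phase that comes to 26.3 kcal/mol. The overall change appears as a -7.6 kcal/mol reaction energy in electronic energy between the separate, relaxed molecules of the two sides at B3LYP/def2-SVP//B3LYP-D3(BJ)/def2-SVP in the gas phase. And the shift? Set against B3LYP-D3(BJ)/def2-SVP, B3LYP/def2-SVP//B3LYP-D3(BJ)/def2-SVP raises the barrier, counted from the separated molecules, by 4.0 kcal/mol, both in electronic energy in the gas phase.

A new basis set comes in at the next level. Here the step has a barrier in electronic energy above the separated molecules at M06-2X/def2-TZVP//B3LYP-D3(BJ)/def2-SVP in the gas phase that comes to 32.1 kcal/mol. Its overall change stands at a -8.7 kcal/mol reaction energy in electronic energy between the separate, relaxed molecules of the two sides at M06-2X/def2-TZVP//B3LYP-D3(BJ)/def2-SVP in the gas phase. What is the shift this time? Set against B3LYP-D3(BJ)/def2-SVP, M06-2X/def2-TZVP//B3LYP-D3(BJ)/def2-SVP raises the barrier, counted from the separated molecules, by 9.8 kcal/mol, both in electronic energy in the gas phase.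

The last level stands on that same basis set. You now find a barrier in electronic energy above the separated molecules at ωB97M-V/def2-TZVP//B3LYP-D3(BJ)/def2-SVP in the gas phase that comes to 33.9 kcal/mol. The overall change is a -8.4 kcal/mol reaction energy in electronic energy between the separate, relaxed molecules of the two sides at ωB97M-V/def2-TZVP//B3LYP-D3(BJ)/def2-SVP in the gas phase. And the shift here? Set against B3LYP-D3(BJ)/def2-SVP, ωB97M-V/def2-TZVP//B3LYP-D3(BJ)/def2-SVP raises the barrier, counted from the separated molecules, by 11.6 kcal/mol, both in electronic energy in the gas phase.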